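Look first at what is drawn. One partner is `C1CC12[CH:7]=[CH:4][CH:2]=[CH:1]2`, a five-membered ring in which C7-C4 and C2-C1 are the two double bonds. The fifth ring atom is a spiro carbon shared with a cyclopropane. Both C1 and C7 are bonded to that carbon, and each of them carries one hydrogen. The other partner is `N#Cc1cccc([CH:6]=[O:3])c1`, an aldehyde. Its carbonyl carbon C6 bears one hydrogen and an aromatic ring, and O3 is bonded to C6 alone. The cyano group stands on the same aromatic ring, meta to C6.

What has to happen when these two meet? Combine them and you get `C1CC12[CH:7]=[CH:4][CH:2]=[CH:1]2.N#Cc1cccc([CH:6]=[O:3])c1>>N#Cc1cccc([C@@H:6]2[C@H:7]3C4(CC4)[C@H:1]([CH:2]=[CH:4]3)[O:3]2)c1`. C7-C6 forms and C1-O3 forms. C6-O3 drops to a single bond, C7-C4 and C2-C1 drop to single bonds, and C4-C2 rises to a double bond. At the transition state the reacting atoms form a ring of six atoms: C1, C2, C4, C7, C6 and O3.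

Where, then, is the fork? The bonds are the same on both paths, and you tell the paths apart by name: endo and exo. The endo path ends at `N#Cc1cccc([C@H:6]2[O:3][C@H:1]3[CH:2]=[CH:4][C@@H:7]2C32CC2)c1` and the exo path at `N#Cc1cccc([C@@H:6]2[O:3][C@H:1]3[CH:2]=[CH:4][C@@H:7]2C32CC2)c1`. These two products differ in the configuration at C6, the atom that carries the aromatic ring.

So what should separate the two paths? The forecaster reasoned that the cyano group would act on both paths nearly equally. It thought that the small oxygen end would not tell them apart either. The aryl group on C6 should then decide the matter. In the endo arrangement that flat ring was thought to gain dispersion attraction from the diene face. The forecaster argued that the exo aryl group would meet a methylene carbon of the cyclopropane and pay a penalty for it. The forecaster expected that the endo path would have the lower barrier, and it guessed a figure for the gap.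

The level is ωB97M-V/def2-TZVP//B3LYP-D3(BJ)/def2-SVP in the gas phase, the energies are given in electronic energy and a barrier is counted from the separated molecules, unless something else is named. First the order of the two barriers. The blind forecast that the endo path would have the lower barrier holds: the barrier in electronic energy above the separated molecules at ωB97M-V/def2-TZVP//B3LYP-D3(BJ)/def2-SVP in the gas phase on the exo path, 21.9 kcal/mol, is higher than that on the endo path, 20.0 kcal/mol. The blind forecast of 1.5 kcal/mol for the gap by which the endo path would lie below the other, both barriers taken in electronic energy above the separated molecules at ωB97M-V/def2-TZVP//B3LYP-D3(BJ)/def2-SVP in the gas phase, came out 0.4 kcal/mol too small, which counts as a hit. Side by side, the barrier in electronic energy above the separated molecules at ωB97M-V/def2-TZVP//B3LYP-D3(BJ)/def2-SVP in the gas phase of the exo path lies 1.9 kcal/mol above that of the endo path. The endo path is favoured over the exo path, of the paths computed.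

Now go to the saddle points themselves. Where on the path do they stand? The transition state is central in both paths. How far have the bonds come there? You need one convention before you can compare them: charges are IAO charges and bond orders are Wiberg bond orders in the IAO basis, at B3LYP-D3(BJ)/def2-SVP. Now set the two saddle points beside each other, atom by atom. The two paths are about the same in the mean share of their change in bond order that the two forming bonds have made, the charge on C7, the charge on C1, the charge on C6, the charge on O3 and the synchronicity, all at the transition state.

And the other end of each path, the products? The reaction energy in electronic energy between the separate, relaxed molecules of the two sides at ωB97M-V/def2-TZVP//B3LYP-D3(BJ)/def2-SVP in the gas phase on the endo path, -7.4 kcal/mol, and that on the exo path, -7.3 kcal/mol, are about the same. Lastly, go back to the level at which the structures were optimised, and compare the two barriers there. The barrier in electronic energy above the separated molecules at B3LYP-D3(BJ)/def2-SVP in the gas phase on the endo path, 17.5 kcal/mol, is lower than that on the exo path, 19.0 kcal/mol.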